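Read as drawn, a cyclopropyl group sits on the nitrogen and a two-carbon chain ending in a methoxy group sits on the carbonyl carbon in the reaction `C1CC1[NH2+:3][BH3-:6].COCC[CH:7]=[O:1]>>C1CC1[NH:3][BH2:6].COCC[CH2:7][OH:1]`. The step drawn here, read from left to right, is a transfer of two hydrogens from an amine borane to a carbonyl group. The left side holds two molecules. One is the borane adduct of cyclopropylamine, `[BH3-:6][NH2+:3]C1CC1`, in which N3 carries a formal positive charge and B6 a formal negative charge; the reacting hydrogens are H3 on N3 and H6 on B6. The other is the aldehyde `COCC[CH:7]=[O:1]`, whose carbonyl group joins C7 to O1 by a double bond. The right side also holds two molecules. One is the aminoborane `[BH2:6][NH:3]C1CC1`, drawn with a formal charge on neither N3 nor B6. The other is the primary alcohol `COCC[CH2:7][OH:1]`, which carries the same methoxy-bearing chain on C7, now a saturated carbon. Two bonds are new on the product side: H3-O1 forms at the oxygen of the carbonyl group, and H6-C7 forms at its carbon. Two bonds are gone: H3-N3 breaks at the nitrogen, and B6-H6 breaks at the boron. In the same step, C7-O1 drops to a single bond. Each reaction energy is the difference between the separate, relaxed molecules of the two sides: what the product side has, less what the reactant side has; in this class two molecules become two others; geometries, harmonic frequencies and energies are all computed at B3LYP-D3(BJ)/def2-SVP in the gas phase. This step has an electronic reaction energy of -24.4 kcal/mol; with zero-point energy it stands at -22.2 kcal/mol: a correction of +2.2 kcal/mol. The correction is a change in zero-point energy, the energy that every vibration keeps even at absolute zero: the product side's less the reactant side's. Over 2,071 computed steps of every class in which two molecules become two others (up to 23 non-hydrogen atoms), the median correction is +1.2 kcal/mol, four in five from -0.2 kcal/mol to +1.8 kcal/mol; where no class is known, add 1.2 kcal/mol to the electronic reaction energy and keep a margin of 1.4 kcal/mol. A step run backwards has the opposite correction, though, so that estimate holds only for steps like those counted. For the 296 steps counted in this class alone the correction has a median of +1.7 kcal/mol and spans +1.1 kcal/mol to +2.2 kcal/mol in four cases of five; this step's own correction lies at the upper end of that range. The reaction energy with zero-point energy of a further step of this class is estimated by its electronic reaction energy plus 1.7 kcal/mol, the margin being 0.6 kcal/mol (how far that range reaches from its median); the two margins come from how far the corrections scatter; the error of the level itself is in neither. For this step the count of molecules alone leads to -23.2 kcal/mol, the calculation to -22.2 kcal/mol: a gap of 1.0 kcal/mol, inside the count's margin of 1.4 kcal/mol. The class's rule yields -24.4 kcal/mol plus 1.7 kcal/mol, that is -22.7 kcal/mol, and leaves 0.5 kcal/mol to the computed -22.2 kcal/mol: inside the class's margin of 0.6 kcal/mol; the nearer estimate is the class's.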